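Trust only what the drawing shows. Take the reactant end of the path, where every bond stands as drawn: `[BH3-:3][NH3+:6].COc1ccccc1[C:4](C(F)F)=[O:9]>>[BH2:3][NH2:6].COc1ccccc1[C@@H:4](C(F)F)[OH:9]`. The step drawn here, read from left to right, is a transfer of two hydrogens from an amine borane to a carbonyl group. Check that claim atom by atom. On the left, B3 carries H3 and is joined to N6, and N6 carries H6. In the partner, C4 is joined to O9, to the carbon bearing two fluorines and to a six-membered ring whose neighbouring position carries a methoxy group. On the right, the former H6 is bound to O9 and the former H3 is bound to C4. Two bonds must form, H6-O9 and H3-C4. Two must break, H6-N6 and B3-H3. C4-O9 drops to a single bond. The drawing alone gives neither the timing of these four changes nor their cost.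

Numbers need their terms stated. For the energies, barriers are counted from the complex of the two partners; unless something else is named they are given in electronic energy, in the gas phase, at B3LYP-D3(BJ)/def2-SVP. For the bonds, by bond order is meant the Wiberg bond order in the IAO basis, by charge the IAO charge.

Where do H6 and H3 stand on the climb? At 25% of the stretch of the path in which the bonds change the electronic energy at B3LYP-D3(BJ)/def2-SVP in the gas phase is 7.5 kcal/mol above the complex of the two partners, with H6-O9 at 1.60 Å (bond order 0.13), H3-C4 at 1.75 Å (0.15), H6-N6 at 1.05 Å (0.76), B3-H3 at 1.25 Å (0.78).

Where does the transition state lie? The transition state comes at 44% of the stretch of the path in which the bonds change. How far have the bond changes come there? Judged by how far the bond changes have come at the transition state, 36% on average (under 40% early, over 60% late), the transition state is early; the per cent of the stretch says where it lies on the way, which is another measure. And what does that point cost? The calculation finds a barrier in electronic energy above the complex of the two partners at B3LYP-D3(BJ)/def2-SVP in the gas phase that comes to 9.7 kcal/mol. A second computed value stands right beside it: a barrier in electronic energy above the complex of the two partners at ωB97M-V/def2-TZVP//B3LYP-D3(BJ)/def2-SVP in the gas phase that comes to 11.9 kcal/mol.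

Does H6 leave N6 and reach O9 in equal measure at that point? H6-O9 and H6-N6 are about equally far along at the transition state. And the departure of H3 from B3, set against H6-N6? At the transition state, B3-H3 is further along than H6-N6. What of the new bond H3-C4 against the same yardstick? H3-C4 is further along than H6-N6 at the transition state.

Do the two bonds at H6 change together or one after the other? Along the path H6-O9 and H6-N6 change together. Where does each of them pass the middle of its change? H6-O9 reaches half of its change at 51% of the stretch of the path in which the bonds change, and H6-N6 reaches half of its change at 51% of that stretch. And the two bonds at H3, put to the same test? H3-C4 reaches half of its change at 46% of that stretch, and B3-H3 reaches half of its change at 45% of that stretch. The path runs in one stage.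

Past the transition state, what has become of H6 and H3? At 75% of the stretch of the path in which the bonds change the electronic energy at B3LYP-D3(BJ)/def2-SVP in the gas phase is 6.0 kcal/mol below the complex of the two partners, with H6-O9 at 0.98 Å (bond order 0.75), H3-C4 at 1.12 Å (0.78), H6-N6 at 1.72 Å (0.12), B3-H3 at 1.67 Å (0.13). At 75% of that stretch the path is not yet at its end: the energy there lies 12.2 kcal/mol above the minimum at the product end of the path. The computed step has a -18.2 kcal/mol reaction energy in electronic energy between the minima at the two ends of the path at B3LYP-D3(BJ)/def2-SVP in the gas phase.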